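In `CC[C@H:4]1[O:9][C:1](=O)[C:3]1(C)C>>CC[CH:4]=[O:9].C[C:3](C)=[C:1]=O`, C4 bears an ethyl group and one hydrogen, C3 bears two methyl groups, and C1 bears an exocyclic carbonyl oxygen. The step drawn here, read from left to right, is a [2+2] cycloreversion of a beta-lactone to a ketene and a carbonyl compound. The reactant `CC[C@H:4]1[O:9][C:1](=O)[C:3]1(C)C` is a four-membered ring of C1, C3, C4 and O9, closed by four single bonds: C3-C1, C3-C4, C4-O9 and O9-C1. C1 is the carbonyl carbon of the ring ester and O9 is its ring oxygen, so the ester linkage is the O9-C1 bond. C3 is a quaternary carbon: its four neighbours are C1, C4 and the two methyl carbons. C4 is the stereocentre of the molecule, drawn with one defined configuration, and its neighbours are C3, O9, the hydrogen and the methylene carbon of the ethyl group. The ring holds one bond between its two saturated carbons, C3-C4, and this bond breaks. The O9-C1 bond breaks as well. These two bonds share no atom, so the ring falls into two molecules. The other two ring bonds remain: C3-C1 rises to a double bond and C4-O9 rises to a double bond. The fragment holding C4 and O9 is the aldehyde `CC[CH:4]=[O:9]`: C4 now bears the ethyl group, the hydrogen and a double bond to O9, and the stereocentre is gone. The fragment holding C3 and C1 is the ketene `C[C:3](C)=[C:1]=O`: C3 now bears the two methyl groups and a double bond to C1, and C1 bears double bonds to C3 and to its carbonyl oxygen. B3LYP-D3(BJ)/def2-SVP, gas phase, for energies, geometries and harmonic frequencies alike; in this class one molecule passes through the saddle point, and both barriers count from the reactant at its lowest located minimum. The energy that vibrations keep at absolute zero, the zero-point energy, differs between starting point and saddle point: that difference is added. 56.0 kcal/mol in electronic energy, 52.7 kcal/mol with zero-point energy: a correction of -3.3 kcal/mol. Four in five of 166 counted reactions of the class show a correction from -3.5 kcal/mol to -2.6 kcal/mol, median -3.0 kcal/mol. Taking 3.0 kcal/mol off the electronic barrier of each of these reactions gave the one with zero-point energy to within 0.5 kcal/mol in at least four cases in five: the margin to keep. What the median correction gives here, 53.0 kcal/mol, misses the computed 52.7 kcal/mol by 0.3 kcal/mol: inside the margin.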